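The enone `C[C:6](=[O:3])/[CH:9]=[C:8](\[CH3:7])c1ccc(C(F)(F)F)cc1` has a carbonyl group whose carbon C6 bears O3, a methyl group and the alkene carbon C9. C9 carries one hydrogen and is double-bonded to C8. C8 in turn holds a phenyl ring with a trifluoromethyl group on it, and the methyl carbon C7, which has H7 among its three hydrogens. Read along the chain, the atoms run C7, C8, C9, C6, O3, with H7 on C7 at one end and the carbonyl oxygen O3 at the other. C8-C9 and C6-O3 are the two double bonds of the reactant, joined through the single bond C9-C6, and C7-C8 is a single bond.

The step as drawn is `C[C:6](=[O:3])/[CH:9]=[C:8](/c1ccc(C(F)(F)F)cc1)[CH3:7]>>C/[C:6]([OH:3])=[CH:9]/[C:8](c1ccc(C(F)(F)F)cc1)=[CH2:7]`. As drawn, from left to right, this step is a [1,5] sigmatropic shift of hydrogen from a methyl group, cis to the carbonyl group, to the oxygen of an enone or enal, giving a dienol.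

In the drawn product the former H7 sits on O3 in a hydroxyl group on C6, and C7 has become a methylene end on C8. Thus H7-C7 breaks and H7-O3 forms. C7-C8 rises to a double bond and C8-C9 drops to a single bond; C9-C6 rises to a double bond and C6-O3 drops to a single bond. The phenyl ring stays on C8, the methyl group stays on C6, and the hydrogen on C9 stays in its place. Open from the drawing alone are the height of the barrier and the place of the transition state on the path.

For the profile, what follows is electronic energy at B3LYP-D3(BJ)/def2-SVP in the gas phase wherever nothing else is named, with each barrier counted from the minimum at the reactant end of the path. For the bonds, bond orders are Wiberg bond orders in the IAO basis and charges are IAO charges.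

The atom to look at is H7, between C7 and O3: at 23% of the stretch of the path in which the bonds change the electronic energy at B3LYP-D3(BJ)/def2-SVP in the gas phase is 17.5 kcal/mol above the minimum at the reactant end of the path, with H7-O3 at 1.55 Å (bond order 0.14), H7-C7 at 1.14 Å (0.76).

Where does the transition state lie? The transition state comes at 42% of the stretch of the path in which the bonds change.

How high does the energy stand there? The calculation gives a 26.3 kcal/mol barrier in electronic energy above the minimum at the reactant end of the path at B3LYP-D3(BJ)/def2-SVP in the gas phase, with a 28.9 kcal/mol barrier in electronic energy above the minimum at the reactant end of the path at ωB97M-V/def2-TZVP//B3LYP-D3(BJ)/def2-SVP in the gas phase beside it.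

How far has the pair of bonds to H7 come there? The two forming and breaking bonds have made 53% of their change in bond order at the transition state, on average: by that measure (under 40% early, over 60% late) it is central; where it lies on the way, in per cent of the stretch, is another measure. The path runs in one stage.

H7-O3 and H7-C7 are again the bonds to look at: at 98% of the stretch of the path in which the bonds change the electronic energy at B3LYP-D3(BJ)/def2-SVP in the gas phase is 13.9 kcal/mol above the minimum at the reactant end of the path, with H7-O3 at 0.98 Å (bond order 0.77), H7-C7 at 1.90 Å (0.07). The point at 98% of that stretch is not the path's end: its energy stands 3.8 kcal/mol above the minimum at the product end of the path. The calculation puts the step at a 10.1 kcal/mol reaction energy in electronic energy between the minima at the two ends of the path at B3LYP-D3(BJ)/def2-SVP in the gas phase.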